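`CC(=O)N(C)[C:4](=[CH2:5])[CH2:1][N+:3](C)(C)[O-:2]`

Start with what sits around the reacting atoms. N3 carries two methyl groups, a formally negative oxygen O2 and the methylene carbon C1, and it bears the formal plus charge. C1 is joined to C4, and C4 carries an amide nitrogen with its own methyl and acetyl groups. C4 also holds the double bond out to the methylene end C5. The step as drawn is `CC(=O)N(C)[C:4](=[CH2:5])[CH2:1][N+:3](C)(C)[O-:2]>>CC(=O)N(C)[C:4]([CH2:5][O:2][N:3](C)C)=[CH2:1]`. The step drawn here, read from left to right, is a [2,3]-Meisenheimer rearrangement of an allylic amine oxide. Reading across the arrow, C5-O2 forms and C1-N3 breaks, C4-C1 rises to a double bond and C5-C4 drops to a single bond. The product carries no formal charge.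

The forecaster pictured a single concerted shift in which the charges on N3 and O2 cancel. It reasoned that the amide nitrogen would be conjugated with the alkene at both ends of the step. The forecaster judged that this group would neither raise nor lower the barrier much. It thought the amide nitrogen would make C5 a little reluctant toward the anionic oxygen, and it concluded that the pull of neutralising the charges would outweigh this. The forecaster argued that a charge-separated reactant would be especially poorly placed against a neutral product with nothing around it. It expected the step to run downhill for that reason.

For everything that follows, energies are given in electronic energy at ωB97M-V/def2-TZVP//B3LYP-D3(BJ)/def2-SVP in the gas phase and a barrier is counted from the reactant at its lowest located minimum, unless something else is named. The climb to the saddle point comes out as a 24.0 kcal/mol barrier above the reactant at its lowest located minimum, in electronic energy at ωB97M-V/def2-TZVP//B3LYP-D3(BJ)/def2-SVP in the gas phase. The blind forecast of 22.0 kcal/mol for the barrier in electronic energy above the reactant at its lowest located minimum at ωB97M-V/def2-TZVP//B3LYP-D3(BJ)/def2-SVP in the gas phase lies 2.0 kcal/mol under the calculated value and counts as a hit.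

The same saddle point can be quoted in other kinds of energy. Zero-point energy enters with a 21.9 kcal/mol barrier above the reactant at its lowest located minimum, in electronic energy with zero-point energy at ωB97M-V/def2-TZVP//B3LYP-D3(BJ)/def2-SVP in the gas phase. Enthalpy then gives a 22.2 kcal/mol barrier above the reactant at its lowest located minimum, in enthalpy at ωB97M-V/def2-TZVP//B3LYP-D3(BJ)/def2-SVP in the gas phase. In free energy the calculation has a 21.0 kcal/mol barrier above the reactant at its lowest located minimum, in free energy (harmonic, 1 atm) at ωB97M-V/def2-TZVP//B3LYP-D3(BJ)/def2-SVP in the gas phase.

A further treatment takes each vibration's entropy between that of a harmonic oscillator and that of a free rotor, closer to the rotor the softer the vibration, while the other vibrational terms stay harmonic. That treatment gives a 21.3 kcal/mol barrier above the reactant at its lowest located minimum, in free energy (low modes after Grimme, 1 atm) at ωB97M-V/def2-TZVP//B3LYP-D3(BJ)/def2-SVP in the gas phase. The standard state is the remaining choice, and it gives a 21.0 kcal/mol barrier above the reactant at its lowest located minimum, in free energy (harmonic, 1 M) at ωB97M-V/def2-TZVP//B3LYP-D3(BJ)/def2-SVP in the gas phase and a 21.3 kcal/mol barrier above the reactant at its lowest located minimum, in free energy (low modes after Grimme, 1 M) at ωB97M-V/def2-TZVP//B3LYP-D3(BJ)/def2-SVP in the gas phase.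

Now for where the step leads. The blind forecast of -22.0 kcal/mol for the reaction energy in electronic energy between the reactant and the product, each at its lowest located minimum at ωB97M-V/def2-TZVP//B3LYP-D3(BJ)/def2-SVP in the gas phase lies 11.9 kcal/mol under the calculated value. The step has a reaction energy that comes to -10.1 kcal/mol between the reactant and the product, each at its lowest located minimum, in electronic energy at ωB97M-V/def2-TZVP//B3LYP-D3(BJ)/def2-SVP in the gas phase. The path has a reaction energy that comes to -13.4 kcal/mol between the minima at the two ends of the path, in electronic energy at ωB97M-V/def2-TZVP//B3LYP-D3(BJ)/def2-SVP in the gas phase. This path shows a reaction energy that comes to -17.1 kcal/mol between the minima at the two ends of the path, in electronic energy at B3LYP-D3(BJ)/def2-SVP in the gas phase.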